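Notes to self, structures first: `C[N:2]=[N+:9]=[N-:3].CCO[C:6]1=[CH:7]CCCC1>>CCO[C@:6]12CCCC[C@H:7]1[N:2](C)[N:9]=[N:3]2`. The ethoxy group sits on C6, and C7 at the other end of the double bond carries one hydrogen. The methyl group sits on N2, N9 in the middle has the formal plus charge, and N3 at the far end has the formal minus charge. The alkene partner is built on a six-membered ring. N2-C7 and N3-C6 form, C7-C6 drops to a single bond, and N2-N9 drops to a single bond.

The step drawn here, read from left to right, is a 1,3-dipolar cycloaddition of an azide to an alkene.

The forecaster reasoned that the ethoxy group would make the alkene electron-rich and polarize it. It reasoned that C7 would be the nucleophilic end and C6 the electron-poor end. It mistook N2 for the electrophilic end of the azide and N3 for the nucleophilic one, though in an azide the substituted nitrogen is the nucleophilic end and the terminal nitrogen the electrophilic one. From that mistaken premise, the forecaster judged that pairing C7 with N2 and C6 with N3 would stabilize the transition state. The forecaster thought that the azide would have to bend and that a fully substituted C6 would keep the barrier from being low. On the overall energy, the forecaster expected two new sigma bonds to replace two pi bonds, which would make the step downhill. It expected the lost enol ether conjugation and the fused bicyclic ring to reduce that release somewhat.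

Before any number, the convention: energies are given in electronic energy at ωB97M-V/def2-TZVP//B3LYP-D3(BJ)/def2-SVP in the gas phase and a barrier is counted from the separated molecules, unless something else is named. The calculation gives a barrier of 26.9 kcal/mol above the separated molecules, in electronic energy at ωB97M-V/def2-TZVP//B3LYP-D3(BJ)/def2-SVP in the gas phase. The blind forecast of 20.0 kcal/mol for the barrier in electronic energy above the separated molecules at ωB97M-V/def2-TZVP//B3LYP-D3(BJ)/def2-SVP in the gas phase proved 6.9 kcal/mol too low.

Now up through the kinds of energy. With zero-point energy included, the step has a barrier of 27.7 kcal/mol above the separated molecules, in electronic energy with zero-point energy at ωB97M-V/def2-TZVP//B3LYP-D3(BJ)/def2-SVP in the gas phase. Enthalpy stands at a barrier of 27.2 kcal/mol above the separated molecules, in enthalpy at ωB97M-V/def2-TZVP//B3LYP-D3(BJ)/def2-SVP in the gas phase.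

Next comes the barrier that enters a rate constant, where both heat and disorder are charged to the transition state. The harmonic treatment comes in at a barrier of 40.5 kcal/mol above the separated molecules, in free energy (harmonic, 1 atm) at ωB97M-V/def2-TZVP//B3LYP-D3(BJ)/def2-SVP in the gas phase. Treating the low modes after Grimme gives a barrier of 41.0 kcal/mol above the separated molecules, in free energy (low modes after Grimme, 1 atm) at ωB97M-V/def2-TZVP//B3LYP-D3(BJ)/def2-SVP in the gas phase. The last switch is the standard state, where the harmonic count stands at a barrier of 38.6 kcal/mol above the separated molecules, in free energy (harmonic, 1 M) at ωB97M-V/def2-TZVP//B3LYP-D3(BJ)/def2-SVP in the gas phase. The low-mode version there comes to a barrier of 39.1 kcal/mol above the separated molecules, in free energy (low modes after Grimme, 1 M) at ωB97M-V/def2-TZVP//B3LYP-D3(BJ)/def2-SVP in the gas phase.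

All of that starts from the separated molecules. The other zero is the complex at the reactant end of the path. Counted from there, the step has a barrier of 31.8 kcal/mol above the complex of the two partners, in electronic energy at ωB97M-V/def2-TZVP//B3LYP-D3(BJ)/def2-SVP in the gas phase. The same complex, in harmonic free energy, gives a barrier of 35.3 kcal/mol above the complex of the two partners, in free energy (harmonic, 1 M) at ωB97M-V/def2-TZVP//B3LYP-D3(BJ)/def2-SVP in the gas phase.

The two zeros also have a gap at the geometry level. Counted from the complex of the two partners the barrier in electronic energy at B3LYP-D3(BJ)/def2-SVP in the gas phase is 6.8 kcal/mol higher than counted from the separated molecules. One caution: in a basis of this size each partner borrows the other's basis functions once the two are close, which lowers the complex and the transition state by a few kcal/mol against the separated molecules (basis-set superposition).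

Now where the step leads. The step has a reaction energy that comes to -29.5 kcal/mol between the separate, relaxed molecules of the two sides, in electronic energy at ωB97M-V/def2-TZVP//B3LYP-D3(BJ)/def2-SVP in the gas phase. The blind forecast of -28.0 kcal/mol for the reaction energy in electronic energy between the separate, relaxed molecules of the two sides at ωB97M-V/def2-TZVP//B3LYP-D3(BJ)/def2-SVP in the gas phase proved 1.5 kcal/mol too high, which counts as a hit. The path has a reaction energy that comes to -24.7 kcal/mol between the minima at the two ends of the path, in electronic energy at ωB97M-V/def2-TZVP//B3LYP-D3(BJ)/def2-SVP in the gas phase. The same path has a reaction energy that comes to -19.2 kcal/mol between the minima at the two ends of the path, in electronic energy at B3LYP-D3(BJ)/def2-SVP in the gas phase.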